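Read from the drawing `C[n:1]1[n:5][c:3](-c2ccccc2F)[o:6][c:7]1=O>>C[N-:1][N+:5]#[C:3]c1ccccc1F.O=[C:7]=[O:6]`, the groups at the reacting atoms are a methyl group on N1, an ortho-fluorophenyl group on C3 and an exocyclic oxygen on C7. The step drawn here, read from left to right, is a loss of carbon dioxide from a 1,3,4-oxadiazol-2(3H)-one to a nitrile imine.

The reactant `C[n:1]1[n:5][c:3](-c2ccccc2F)[o:6][c:7]1=O` is a neutral molecule built on a five-membered ring, whose atoms run N1, N5, C3, O6, C7 and back to N1. Written with localised bonds, the ring has one double bond, between C3 and N5, while N5-N1, C3-O6, C7-O6 and N1-C7 are single bonds. N1 is bonded to N5, to C7 and to the methyl carbon. N5 bears no substituent and has the two ring atoms N1 and C3 as its neighbours. C3 is bonded to N5, to O6 and to a carbon of the aryl ring, and the fluorine stands on the ring carbon adjacent to that one. C7 is a carbonyl carbon, bonded to N1, to O6 and to the exocyclic oxygen, and it bears no hydrogen.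

Two bonds break, C3-O6 and N1-C7, and the five-membered ring is gone. C7 and O6 leave with the exocyclic oxygen as `O=[C:7]=[O:6]`, in which C7-O6 rises to a double bond. What remains is the open chain `C[N-:1][N+:5]#[C:3]c1ccccc1F`, with a new triple bond drawn between C3 and N5. N5 carries a formal positive charge, and N1, now bonded to the methyl carbon and N5, carries a formal negative charge. C3 retains its aryl group.

The geometries come from B3LYP-D3(BJ)/def2-SVP; the barriers, electronic energies in the gas phase, count from the reactant at its lowest located minimum. This step's barrier reads 57.9 kcal/mol at M06-2X/def2-TZVP and 59.2 kcal/mol at ωB97M-V/def2-TZVP, a move by +1.3 kcal/mol. Of its class 82 steps are computed alike: for them that move has a median of +0.8 kcal/mol, and eight of ten lie between +0.5 kcal/mol and +1.4 kcal/mol: this step lies inside that span. What to allow for on a next step of this class computed alike: 0.6 kcal/mol around the barrier at M06-2X/def2-TZVP with the class's median added, as in eight of ten or more of these steps. For this step too the sum came within the allowance: 58.7 kcal/mol, 0.5 kcal/mol from its barrier at ωB97M-V/def2-TZVP; with nothing added the two barriers lie 1.3 kcal/mol apart; this step is one of the 82 steps counted.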